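The forecaster pictured the step `Fc1cccc([N:7]=[N+:9]=[N-:8])c1.C[C:5](CC#N)=[CH2:1]>>C[C@@:5]1(CC#N)[N:8]=[N:9][N:7](c2cccc(F)c2)[CH2:1]1` as one event that closes a ring through a single transition state. As drawn, from left to right, this step is a 1,3-dipolar cycloaddition of an azide to an alkene. Partner A is `[N-:8]=[N+:9]=[N:7]c1cccc(F)c1`, which bears N7, N8 and N9, and partner B is `[CH2:1]=[C:5](C)CC#N`, which bears C1 and C5.

Before any estimate, what can be read off the drawing? In the product N7 carries the fluorinated aryl ring and is bonded to C1, the terminal methylene carbon of the alkene. N8 is bonded to C5, which carries the methyl and cyanomethyl groups. N9 stands between N7 and N8, and C1 and C5 remain bonded to each other, so the product ring holds five atoms. N7-C1 and N8-C5 are the bonds that form.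

How do these two bonds share the work? The forecaster reasoned that C5 was the less accessible end of the double bond and that C1 was the exposed end. The forecaster expected N7-C1 to be the shorter forming bond at the transition state and N8-C5 to be the longer one. And how high should the climb be? The forecaster thought the cyano group too remote from the double bond to withdraw more than mildly. It thought the meta fluorine would tune the azide slightly. The forecaster judged that neither partner was strongly activated, and it expected a barrier of the ordinary kind for an unactivated alkene. Where on the path should the transition state lie? The forecaster expected a central transition state, with the ring still open.

Each of these claims needs a number before it can be trusted, and the energies need a convention first. Unless something else is named, an energy here is an electronic energy at M06-2X/def2-TZVP on geometries from B3LYP-D3(BJ)/def2-SVP in the gas phase and a barrier is counted from the complex of the two partners. With that settled, what does the climb cost? The calculation gives a barrier of 27.8 kcal/mol above the complex of the two partners, in electronic energy at M06-2X/def2-TZVP//B3LYP-D3(BJ)/def2-SVP in the gas phase. The blind forecast of 23.0 kcal/mol for the barrier in electronic energy above the complex of the two partners at M06-2X/def2-TZVP//B3LYP-D3(BJ)/def2-SVP in the gas phase proved 4.8 kcal/mol too low. What lies at the other end of the path? Here the computed profile ends with a -22.4 kcal/mol reaction energy between the minima at the two ends of the path, in electronic energy at M06-2X/def2-TZVP//B3LYP-D3(BJ)/def2-SVP in the gas phase. Which pairing of frontier orbitals lies closer in energy? The gap from the HOMO of partner A to the LUMO of partner B at B3LYP-D3(BJ)/def2-SVP, 6.5 eV, is larger than the gap from the HOMO of partner B to the LUMO of partner A at B3LYP-D3(BJ)/def2-SVP, 6.1 eV.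

Now the geometry, which has to be checked bond by bond. The optimised structure has N7-C1 measuring 2.13 Å at the transition state. The forecast of 2.15 Å for N7-C1 proved 0.02 Å too long, which counts as a hit. Turning to the other forming bond, the same structure has N8-C5 measuring 2.14 Å. The forecast of 2.35 Å for N8-C5 proved 0.21 Å too long. Set side by side, N7-C1 at the transition state, 2.13 Å, and N8-C5, 2.14 Å, are about the same. And once the ring is closed? The computed ring has N7-C1 measuring 1.46 Å at the product end of the path and N8-C5 measuring 1.50 Å.

A length by itself leaves open how much bond is present. What does a second measure say? The bond orders are of Wiberg's kind, in the IAO basis and the charges are IAO charges, at B3LYP-D3(BJ)/def2-SVP. On that scale the structure carries an N7-C1 bond order of 0.34 at the transition state and an N8-C5 bond order of 0.35. The bonds already in place carry a C1-C5 bond order of 1.51, an N7-N9 bond order of 1.39 and an N8-N9 bond order of 2.09. How far along does that put each forming bond? N7-C1 has made 35% of its change in bond order, and N8-C5 has made 36% of its change in bond order. The two forming bonds have made 36% of their change in bond order on average. The two forming bonds show a synchronicity of 0.98 at the transition state. The blind forecast that the transition state would be central does not hold: this is an early transition state.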